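Let us start at the reactant end of the path, with the scheme in front of you and every bond still as drawn on its left side: `CC[S@@:8](=O)[O:5][CH2:6][C:7]#[C:4]c1ccccc1F>>CC[S:8](=O)(=[O:5])[C:4](c1ccccc1F)=[C:7]=[CH2:6]`. As drawn, from left to right, this step is a [2,3] rearrangement of a propargyl sulfinate to an allenyl sulfone.

Read the left side with me. S8 carries an ethyl group, a doubly bonded oxygen and O5. O5 is joined to C6, a methylene carbon, and C6 is joined to C7. C7 shares a triple bond with C4, and C4 bears a benzene ring with fluorine next to the point of attachment.

Now read the right side. S8 is bonded to C4, a link absent on the left, so C4-S8 forms. O5 has parted from C6, so C6-O5 breaks. S8 now carries two doubly bonded oxygens, O5 being one of them. C7 shares a double bond with C4 and another with C6, which gives a chain of three carbons with C7 at its centre. The ethyl group stays on S8, and the fluorinated ring stays on C4. Follow the reacting atoms round: S8, O5, C6, C7, C4, and back to S8 through the new bond. At the transition state they form a ring of five atoms.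

Now for the calculation, and fix one thing before any energy: the setting, unless another is named: electronic energy, B3LYP-D3(BJ)/def2-SVP, the gas phase, with a barrier measured from the minimum at the reactant end of the path. Likewise, the bond orders are of Wiberg's kind, in the IAO basis.

Your eyes belong on C4-S8 and C6-O5 from here on. Where does the transition state lie? The transition state is reached at 55% of the stretch of the path in which the bonds change. Early or late is judged here by the bond orders: on average the two forming and breaking bonds have come 65% of their way at the transition state (early under 40%, late over 60%), which makes it late; the place on the way, in per cent of the stretch, is a second measure. Look at S8 and C4, then at C6 and O5, at that spot: at 55% of the stretch of the path in which the bonds change, the electronic energy at B3LYP-D3(BJ)/def2-SVP in the gas phase is 32.1 kcal/mol above the minimum at the reactant end of the path, with C4-S8 at 1.92 Å (bond order 0.65), C6-O5 at 1.70 Å (0.59). Which of the two bonds has come further there? At the transition state, C6-O5 is less advanced than C4-S8. How high is the crest? The climb comes out as a 32.1 kcal/mol barrier at B3LYP-D3(BJ)/def2-SVP in the gas phase, in electronic energy, above the minimum at the reactant end of the path. Right beside it stands a 25.4 kcal/mol barrier at ωB97M-V/def2-TZVP//B3LYP-D3(BJ)/def2-SVP in the gas phase, in electronic energy, above the minimum at the reactant end of the path.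

Do the two bonds change together or one after the other? Along the path C6-O5 lags behind C4-S8. Put a figure on each bond: C4-S8 has made half of its change by 31% of the stretch of the path in which the bonds change, and C6-O5 has made half of its change by 60% of that stretch. The path has a single stage.

Then keep your eye on C6-O5 and C4-S8: at 98% of the stretch of the path in which the bonds change, the electronic energy at B3LYP-D3(BJ)/def2-SVP in the gas phase is 13.5 kcal/mol above the minimum at the reactant end of the path, with C4-S8 at 1.91 Å (bond order 0.65), C6-O5 at 2.64 Å (0.02). From the point at 98% of that stretch the energy has 13.9 kcal/mol yet to fall to the minimum at the product end of the path. The calculation gives a -0.4 kcal/mol reaction energy at B3LYP-D3(BJ)/def2-SVP in the gas phase, in electronic energy, between the minima at the two ends of the path. Oxidised sulfur needs a larger basis than def2-SVP. On the same geometries the more reliable ωB97M-V/def2-TZVP gives this step a reaction energy of -12.8 kcal/mol.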